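Two molecules enter this case, and the groups on their reacting atoms can be read directly off the drawing. In `C[N-:9][N+:6]#[C:7]c1ccc(F)cc1` the three labelled atoms run C7, N6, N9. A methyl group sits on N9, which bears the formal negative charge. N6, in the middle, bears the formal positive charge and carries no substituent. C7, joined to N6 by a triple bond, carries a phenyl ring with a fluorine atom at the opposite position of that ring. In `C[C:1]#[C:3]C(F)(F)F` the two reacting atoms are the carbons of the triple bond: C1 carries a methyl group and C3 a trifluoromethyl group.

As drawn, the reaction is `C[N-:9][N+:6]#[C:7]c1ccc(F)cc1.C[C:1]#[C:3]C(F)(F)F>>C[n:9]1[n:6][c:7](-c2ccc(F)cc2)[c:3](C(F)(F)F)[c:1]1C`. The step drawn here, read from left to right, is a 1,3-dipolar cycloaddition of a nitrile imine to an alkyne.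

The labels fix how the partners are joined: C3, with its trifluoromethyl group, stands next to C7 in the ring as drawn, and C1, with its methyl group, stands next to N9. The new bonds are C7-C3 and N9-C1. C7-N6 and C3-C1 are drawn as triple bonds on the left and as ring bonds on the right. The new ring on the right has five members, two of them nitrogen atoms.

What the drawing leaves open concerns the path between its two sides. To follow that path, a convention is needed: here the level is B3LYP-D3(BJ)/def2-SVP in the gas phase, energies are told in electronic energy and a barrier is measured from the complex of the two partners, save where something else is named. Likewise, by bond order is meant the Wiberg bond order in the IAO basis.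

Where does the transition state lie? The transition state comes at 23% of the stretch of the path in which the bonds change. The calculation places there a barrier that comes to 7.3 kcal/mol above the complex of the two partners, in electronic energy at B3LYP-D3(BJ)/def2-SVP in the gas phase. Beside it stands a barrier that comes to 8.5 kcal/mol above the complex of the two partners, in electronic energy at ωB97M-V/def2-TZVP//B3LYP-D3(BJ)/def2-SVP in the gas phase. How far have the bond changes come there? Judged by how far the bond changes have come at the transition state, 14% on average (under 40% early, over 60% late), the transition state is early; the per cent of the stretch says where it lies on the way, which is another measure. The atoms to watch are C7 and C3, and N9 and C1: once 23% of the stretch of the path in which the bonds change lies behind, the electronic energy at B3LYP-D3(BJ)/def2-SVP in the gas phase has come to 7.3 kcal/mol above the complex of the two partners; C7-C3 measures 2.41 Å (bond order 0.19), N9-C1 measures 2.39 Å (0.19).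

Do the two new bonds change together or one after the other? Along the path C7-C3 and N9-C1 change together. In figures, C7-C3 has made half of its change by 53% of the stretch of the path in which the bonds change, and N9-C1 has made half of its change by 55% of that stretch. The path has a single stage.

Then the same pair, C7-C3 and N9-C1, deserves a second look: once 74% of the stretch of the path in which the bonds change lies behind, the electronic energy at B3LYP-D3(BJ)/def2-SVP in the gas phase has come to 43.3 kcal/mol below the complex of the two partners; C7-C3 measures 1.74 Å (bond order 0.95), N9-C1 measures 1.69 Å (0.93).

From the point at 74% of that stretch the energy has 63.9 kcal/mol yet to fall to the minimum at the product end of the path. The step as a whole has a reaction energy that comes to -107.2 kcal/mol between the minima at the two ends of the path, in electronic energy at B3LYP-D3(BJ)/def2-SVP in the gas phase.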